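`C=CC[N+:9](=[CH2:5])[O-:4].C[Se][CH:7]=[CH2:1]>>C=CC[N:9]1[CH2:5][C@H:7]([Se]C)[CH2:1][O:4]1`

`C=CC[N+:9](=[CH2:5])[O-:4].C1CC1[CH:7]=[CH2:1]>>C=CC[N:9]1[CH2:5][C@H:7](C2CC2)[CH2:1][O:4]1`

Each of the two reactions drawn here, read from left to right, is a 1,3-dipolar cycloaddition of a nitrone to an alkene.

The same nitrone enters both reactions: a nitrogen N9 that carries a formal positive charge, an allyl group, a double bond to the methylene carbon C5 and a single bond to O4, which carries a formal negative charge. Its partner in each case is a monosubstituted alkene with a terminal methylene carbon C1 and an inner carbon C7. In the methylseleno member and the cyclopropyl member alike, two bonds form: C5-C7 and O4-C1. C5-N9 drops to a single bond, and C7-C1 drops to a single bond. The one group that is changed sits directly on C7, an atom at which a new bond forms. In the methylseleno member it is a methylseleno group, joined to C7 through selenium; in the cyclopropyl member it is a three-membered carbon ring, joined to C7 through one of its ring carbons. Each product is a neutral five-membered isoxazolidine ring, running N9, C5, C7, C1, O4 and back to N9. The allyl group stays on N9 with its double bond as drawn, and the changed group stays on C7.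

Each structure is optimised at B3LYP-D3(BJ)/def2-SVP, and the harmonic frequencies are computed on it at the same level; every barrier below is computed at B3LYP-D3(BJ)/def2-SVP in the gas phase; a barrier means, for both members, the height above the separated molecules; which barrier is the lower is said only for gaps over 1.0 kcal/mol; 298.15 K and 1 atm, ideal gas, are the conditions of the free energies; two freely moving molecules have become one body at the saddle point, which trades translation and rotation for vibration, and the free energy counts this trade where the electronic energy does not.

The methylseleno member comes to a barrier of 6.4 kcal/mol in electronic energy, the cyclopropyl member to one of 9.1 kcal/mol; between the two lies a gap of 2.7 kcal/mol, the methylseleno member being the lower.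

In free energy one finds a barrier of 20.7 kcal/mol for the methylseleno member and of 23.8 kcal/mol for the cyclopropyl member; the methylseleno member's is the lower by 3.1 kcal/mol.

From electronic energy to free energy the methylseleno member's barrier moves by +14.3 kcal/mol and the cyclopropyl member's by +14.7 kcal/mol: the gap (the cyclopropyl member's barrier less the methylseleno member's) goes from +2.7 kcal/mol to +3.1 kcal/mol and so moves by 0.4 kcal/mol.

Among 211 counted pairs that 286 reactions of the class form, 14.6 kcal/mol is the median size of a barrier's move and 0.5 kcal/mol that of a gap's; eight of ten gaps move by 0.8 kcal/mol or less; where the gap is called in electronic energy, in 136 pairs, the order holds in free energy in 116, turns in none and is too close to call in 20; the count takes in this pair too.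

If a further pair of this class is in question, carry the gap over from electronic energy to free energy unchanged and allow 0.8 kcal/mol, which covers eight cases of ten; a barrier by itself moves by 14.6 kcal/mol in the median, at least twice as far as a gap (0.5 kcal/mol); the 0.8 kcal/mol comes from the spread of the gaps' moves and says nothing of the error of the harmonic treatment.

For this pair the gap's move is 0.4 kcal/mol: within the 0.8 kcal/mol that covers eight cases of ten; the pair's order holds: the methylseleno member has the lower barrier in electronic energy and in free energy.

How often such an estimate holds was counted on some computed cases of the class; for further cases it may hold less often.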